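Start with the drawing: `CC(C)[C:3]#[N+:5][O-:6].CS[C:4]#[CH:9]>>CS[c:4]1[c:3](C(C)C)[n:5][o:6][cH:9]1`. On the left, C3 carries an isopropyl group and is joined by a triple bond to N5, and N5 carries O6, with a formal plus on the nitrogen and a formal minus on the oxygen. In the other partner, C4 carries a methylthio group through its sulfur, and C9, at the other end of the triple bond, carries a hydrogen. So both substituents stand right on carbons that take part in the new ring. On the right, the isopropyl and methylthio groups sit on neighbouring ring carbons. That ring has five atoms: C3, C4, C9, O6 and N5. The step drawn here, read from left to right, is a 1,3-dipolar cycloaddition of a nitrile oxide to an alkyne. Two new bonds are drawn, C3-C4 and O6-C9, and the two partners end up as one molecule.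

How high is the climb to the saddle point of this step? And when a chemist asks for the barrier, which number is meant, given that one saddle point can be quoted in several kinds of energy? How far apart do those numbers stand?

What follows is electronic energy at ωB97M-V/def2-TZVP on geometries from B3LYP-D3(BJ)/def2-SVP in the gas phase, with each barrier counted from the separated molecules, wherever nothing else is named. On that footing the step has a barrier of 12.6 kcal/mol at ωB97M-V/def2-TZVP//B3LYP-D3(BJ)/def2-SVP in the gas phase, in electronic energy, above the separated molecules. The first correction is the vibrational one, and the calculation has a barrier of 13.4 kcal/mol at ωB97M-V/def2-TZVP//B3LYP-D3(BJ)/def2-SVP in the gas phase, in electronic energy with zero-point energy, above the separated molecules. Enthalpy is next on the ladder. The enthalpy of activation is the heat content of the saddle point minus the heat content of the separated starting molecules. For this step the calculation arrives at a barrier of 12.9 kcal/mol at ωB97M-V/def2-TZVP//B3LYP-D3(BJ)/def2-SVP in the gas phase, in enthalpy, above the separated molecules.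

Then comes free energy, the kind of number a chemist planning a reaction asks for. Here the step comes out with a barrier of 26.0 kcal/mol at ωB97M-V/def2-TZVP//B3LYP-D3(BJ)/def2-SVP in the gas phase, in free energy (harmonic, 1 atm), above the separated molecules. How much of a step is that from the bare electronic energy? At B3LYP-D3(BJ)/def2-SVP in the gas phase, free energy (harmonic, 1 atm) in place of electronic energy raises the barrier, counted from the separated molecules, by 13.4 kcal/mol. Two bookkeeping choices remain. One is how the low modes are handled, and the other treatment of them gives a barrier of 26.5 kcal/mol at ωB97M-V/def2-TZVP//B3LYP-D3(BJ)/def2-SVP in the gas phase, in free energy (low modes after Grimme, 1 atm), above the separated molecules. The second is the standard state, the concentration at which the molecules are counted. Keeping the harmonic treatment, that switch gives a barrier of 24.1 kcal/mol at ωB97M-V/def2-TZVP//B3LYP-D3(BJ)/def2-SVP in the gas phase, in free energy (harmonic, 1 M), above the separated molecules. With both choices made the other way, the calculation lands on a barrier of 24.6 kcal/mol at ωB97M-V/def2-TZVP//B3LYP-D3(BJ)/def2-SVP in the gas phase, in free energy (low modes after Grimme, 1 M), above the separated molecules. And the distance from the bare energy to that last free energy? At B3LYP-D3(BJ)/def2-SVP in the gas phase, free energy (low modes after Grimme, 1 M) in place of electronic energy raises the barrier, counted from the separated molecules, by 12.0 kcal/mol.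

Where does the step lead once the saddle point is passed? The ring product stands at the end of the path. The step shows a -73.8 kcal/mol reaction energy at B3LYP-D3(BJ)/def2-SVP in the gas phase, in electronic energy, between the minima at the two ends of the path. The path shows a -77.0 kcal/mol reaction energy at ωB97M-V/def2-TZVP//B3LYP-D3(BJ)/def2-SVP in the gas phase, in electronic energy, between the minima at the two ends of the path.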